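Take this case from the seat of the forecaster, who could see the structures and the bonds that change, and could see no number of the calculation. You start with the same view, so here is the drawing: `C[C:9]1(C)[S:2][CH:7]=[CH:4][CH:1]=[C:8]1c1ccc(Br)cc1>>C[C:9](C)=[C:8](c1ccc(Br)cc1)/[CH:1]=[CH:4]\[CH:7]=[S:2]`.

As drawn, from left to right, this step is a six-electron ring opening of a 2H-thiopyran, in which the bond from sulfur to the saturated ring carbon breaks, to an open-chain thiocarbonyl compound with a cis middle double bond.

Now read the drawing slowly, the way you would at the board. The reactant is a six-membered ring with one sulfur atom in it. Walk around that ring from sulfur. S2 is joined by a single bond to C7, C7 by a double bond to C4, C4 by a single bond to C1, C1 by a double bond to C8, C8 by a single bond to C9, and C9 closes the ring back to S2. C9 is the saturated carbon and carries two methyl groups. C8 carries the bromophenyl group. What has to change? One bond breaks, and that is S2-C9. Compare the two sides of the drawing and the rest falls into place: C9-C8, C1-C4 and S2-C7 each rise to a double bond, while C8-C1 and C4-C7 each drop to a single bond. The open chain therefore ends in a carbon-sulfur double bond at C7, and at its other end the two methyl groups sit on an alkene carbon.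

What would you reason from that drawing alone? The forecaster reasoned that the new double bond from C7 to sulfur would be weak and high in energy. It reasoned that the opening would therefore climb in energy, and that the step would be a costly one. The forecaster thought that the two methyl groups on C9 should ease the breaking of the bond to sulfur. The forecaster concluded that a step climbing in energy should have its transition state toward the product side. It expected a late transition state, with S2-C9 stretched beyond a normal single bond. The forecaster guessed one figure for the barrier and one for the S2-C9 distance.

Now you leave the seat and open the calculation. What happens between the two ends of the path? The path runs in one stage.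

What distance does the breaking bond reach? The optimised structures show an S2-C9 distance of 1.87 Å at the reactant end of the path and an S2-C9 distance of 2.65 Å at the transition state. The forecast of 2.35 Å for S2-C9 turned out 0.30 Å too short.

Distances cover one bond, and you want the whole ring, so turn to bond orders. One convention comes with them: by bond order is meant the Wiberg bond order in the IAO basis, by charge the IAO charge, at B3LYP-D3(BJ)/def2-SVP. Along the chain you read S2-C7 with a bond order of 1.57 at the transition state, C9-C8 with a bond order of 1.42 and C1-C4 with a bond order of 1.47. The chain also holds C8-C1 with a bond order of 1.30 and C4-C7 with a bond order of 1.35. The breaking bond comes out as S2-C9 with a bond order of 0.28. S2-C9 has covered 73% of the way to its product bond order. Where does that put the saddle point along the path? The blind forecast that the transition state would be late holds: the transition state is late.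

Next, look at the two atoms at the ends of the breaking bond. For the sulfur you have a charge of 0.17 e on S2 at the reactant end of the path and a charge of -0.06 e on S2 at the transition state. For the carbon you have a charge of -0.01 e on C9 at the reactant end of the path and a charge of 0.12 e on C9 at the transition state.

That leaves the energies, and you need their convention before any value: the level is ωB97M-V/def2-TZVP//B3LYP-D3(BJ)/def2-SVP in the gas phase, the energies are given in electronic energy and a barrier is counted from the reactant at its lowest located minimum, unless something else is named. What does the whole step cost? The calculation arrives at a reaction energy of 19.2 kcal/mol between the reactant and the product, each at its lowest located minimum, in electronic energy at ωB97M-V/def2-TZVP//B3LYP-D3(BJ)/def2-SVP in the gas phase.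

What does a solvent continuum do to the barrier? Take a polar medium and a nonpolar one. Going from the gas phase to the SMD (solvation model based on density) continuum model of acetonitrile at B3LYP-D3(BJ)/def2-SVP, in electronic energy, moves the barrier, counted from the reactant at its lowest located minimum, by 0.4 kcal/mol: the two values count as about the same. Going from the gas phase to the SMD (solvation model based on density) continuum model of toluene at B3LYP-D3(BJ)/def2-SVP, in electronic energy, moves the barrier, counted from the reactant at its lowest located minimum, by 0.5 kcal/mol: the two values count as about the same.

And how high is the barrier itself? Go through the methods one at a time. On the geometries optimised at B3LYP-D3(BJ)/def2-SVP, the saddle point's and those of the minima on both sides, the barrier in electronic energy above the reactant at its lowest located minimum in the gas phase comes to 22.6 kcal/mol at B3LYP-D3(BJ)/def2-SVP, 21.9 kcal/mol at B3LYP-D3(BJ)/6-31G(d), 26.8 kcal/mol at PBE0-D3(BJ)/def2-SVP, 27.6 kcal/mol at PBE0-D3(BJ)/def2-TZVP and 30.6 kcal/mol at ωB97M-V/def2-TZVP. The blind forecast of 29.0 kcal/mol for the barrier in electronic energy above the reactant at its lowest located minimum at ωB97M-V/def2-TZVP//B3LYP-D3(BJ)/def2-SVP in the gas phase turned out 1.6 kcal/mol too low, which counts as a hit.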